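Begin at the reactant end of the path, where every bond still stands as drawn, and take nothing on trust. The step as drawn is `[CH:2]#[N+:6][CH2-:9].C=CC[CH:1]=[CH2:3]>>C=CC[C@@H:1]1[CH2:9][N:6]=[CH:2][CH2:3]1`. The step drawn here, read from left to right, is a 1,3-dipolar cycloaddition of a nitrile ylide to an alkene. On the left stands `[CH:2]#[N+:6][CH2-:9]`: C2 carries a triple bond to N6, N6 bears the formal positive charge, and C9 is a methylene end with the formal negative charge. Beside it stands `C=CC[CH:1]=[CH2:3]`, a chain of five carbons with a terminal double bond at each end, and the one between C1 and C3 is the one that reacts. The other double bond stays as drawn, in the allyl group that remains on C1.

Now read the right side against the left. Two new bonds are drawn, C2-C3 and C9-C1. C3-C1 drops to a single bond, and C2-N6 drops from a triple to a double bond. The product `C=CC[C@H:1]1[CH2:3][CH:2]=[N:6][CH2:9]1` holds a five-membered ring. Its members, in order, are C1, C9, N6, C2 and C3. That much the drawing gives, and the drawing leaves the path open. From here on, each claim has to come from the calculation.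

What follows is electronic energy at B3LYP-D3(BJ)/def2-SVP in the gas phase, with each barrier counted from the complex of the two partners, wherever nothing else is named. Bond orders are Wiberg bond orders in the IAO basis.

The atoms to watch are C2 and C3 on one side, C9 and C1 on the other. Where do these four stand on the climb? At 25% of the stretch of the path in which the bonds change, the electronic energy at B3LYP-D3(BJ)/def2-SVP in the gas phase is 8.3 kcal/mol above the complex of the two partners, with C2-C3 at 2.54 Å (bond order 0.16), C9-C1 at 2.59 Å (0.14). How high does the crest of the path stand? The calculation puts it at a 9.4 kcal/mol barrier above the complex of the two partners, in electronic energy at B3LYP-D3(BJ)/def2-SVP in the gas phase. Beside it stands an 11.2 kcal/mol barrier above the complex of the two partners, in electronic energy at ωB97M-V/def2-TZVP//B3LYP-D3(BJ)/def2-SVP in the gas phase.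

Where on the path does that crest lie? The transition state is reached at 36% of the stretch of the path in which the bonds change. And how far have the bond changes come there? Judged by how far the bond changes have come at the transition state, 25% on average (under 40% early, over 60% late), the transition state is early; the per cent of the stretch says where it lies on the way, which is another measure. Has one of the two new bonds, C2-C3 or C9-C1, pulled ahead at that saddle point? At the transition state, C2-C3 and C9-C1 are about equally far along. Does that balance last along the whole path, or does one bond run away from the other? Along the path C9-C1 and C2-C3 change together. At which point is each of them midway? C2-C3 is half changed at 54% of the stretch of the path in which the bonds change, and C9-C1 is half changed at 53% of that stretch. The path has a single stage.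

And what of C2-C3 and C9-C1 on the far side of the crest, once the energy has passed below the complex? At 97% of the stretch of the path in which the bonds change, the electronic energy at B3LYP-D3(BJ)/def2-SVP in the gas phase is 50.4 kcal/mol below the complex of the two partners, with C2-C3 at 1.67 Å (bond order 0.95), C9-C1 at 1.78 Å (0.91). The path goes on beyond the point at 97% of that stretch: the energy there is still 15.9 kcal/mol above the minimum at the product end of the path. The calculation gives a reaction energy that comes to -66.3 kcal/mol between the minima at the two ends of the path, in electronic energy at B3LYP-D3(BJ)/def2-SVP in the gas phase.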